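The groups on the reacting atoms come first, and the reaction as drawn shows them: `N#Cc1ccc([C@@H:8]2[CH:3]=[CH:7][CH2:6][O:5][S@:9]2=O)cc1>>N#Cc1ccc(/[CH:8]=[CH:3]\[CH:7]=[CH2:6])cc1.O=[S:9]=[O:5]`. As drawn, from left to right, this step is a retro-hetero-Diels-Alder loss of sulfur dioxide from a sultine to a diene. The reactant `N#Cc1ccc([C@@H:8]2[CH:3]=[CH:7][CH2:6][O:5][S@:9]2=O)cc1` is a six-membered ring of C8, C3, C7, C6, O5 and S9. C8 carries one hydrogen and a benzene ring with a cyano group para to the ring bond. S9 is bonded to C8 and O5 and also carries an oxygen outside the ring, drawn with a double bond. C6 is a methylene group between C7 and O5. C3 and C7 each carry one hydrogen and share the carbon-carbon double bond of the ring. C8 and S9 are both drawn as stereocentres. Two molecules stand on the product side. The first, `[CH2:6]=[CH:7]/[CH:3]=[CH:8]\c1ccc(C#N)cc1`, is an open-chain diene with the cyano-bearing benzene ring on C8 and a methylene end at C6, and the drawing places that benzene ring and C7 cis across the C8-C3 double bond. The second, `O=[S:9]=[O:5]`, is sulfur dioxide, made up of S9, O5 and the oxygen already double-bonded to S9. C8-S9 breaks, and C6-O5 breaks. No bond forms between atoms that were apart in the reactant. C8-C3 rises to a double bond, C7-C6 rises to a double bond, and O5-S9 rises to a double bond. C3-C7 drops to a single bond. Neither C8 nor S9 is a stereocentre on the product side. A reaction energy is the difference between the separate, relaxed molecules of the two sides; the energies are electronic, in the gas phase; one set of geometries, optimised at B3LYP-D3(BJ)/def2-SVP, serves both levels. The reaction energy of this step is 5.4 kcal/mol at B3LYP/def2-SVP, 13.8 kcal/mol at B3LYP-D3(BJ)/def2-SVP; that is a shift of +8.4 kcal/mol. Within the class, over 326 counted steps, the shift has a median of +7.7 kcal/mol, eight of ten from +6.0 kcal/mol to +8.9 kcal/mol; this step is among those counted and lies inside that span. Given a further step of the class, the estimate of the reaction energy at B3LYP-D3(BJ)/def2-SVP is the value at B3LYP/def2-SVP plus 7.7 kcal/mol, allowing 1.7 kcal/mol (how far the span above reaches from its median); the margin is on the shift between the two levels alone, not on how accurate either level is. Worked on this step, 5.4 kcal/mol plus 7.7 kcal/mol makes 13.1 kcal/mol; the value computed at B3LYP-D3(BJ)/def2-SVP is 13.8 kcal/mol; 0.7 kcal/mol apart, inside the margin. The def2-SVP basis is too small for the bonds of oxidised sulfur. For steps of this kind the more reliable ωB97M-V/def2-TZVP puts the reaction energy about 6 kcal/mol lower than B3LYP-D3(BJ)/def2-SVP does, which would make it about +8 kcal/mol for this step.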